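A: The forecaster could see the structures and the bonds that change, and it could see no number of the calculation. The step as drawn: `c1(OC)cc2c([C@H](C[N:4](CCC#Cc3sccc3)CC2)O)cc1.[Br:5][CH2:3]C=C>>C=C[CH2:3][N@+:4]1(CCC#Cc2cccs2)CCc2cc(OC)ccc2[C@@H](O)C1.[Br-:5]`.

B: What can be read off the drawing itself?

A: In the substrate, N4 is a ring nitrogen bonded to three carbons, one of them in the chain that carries the alkyne. In the allyl bromide, C3 bears Br5 and stands next to the vinyl group. N4-C3 forms and C3-Br5 breaks. The product side holds a cation with its positive charge at N4, and the bromide ion. The change drawn is a halide displacement at carbon by a tertiary amine.

B: What would one reason toward from that alone?

A: The forecaster reasoned that two neutral molecules would have to separate charge on forming a cation and an anion. It thought this would make the step hard. The forecaster expected the allylic position and the good leaving group to pull the barrier down, and it expected the substituted ring nitrogen to push back. The hydroxyl group might also ease the departure of bromide. Joining two molecules into one should then add a free-energy cost to the electronic barrier.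

B: And the shape of the transition state?

A: The forecaster reasoned that charge separation would have to be advanced before the ionic attraction paid off. It pictured a late transition state. It expected C3-Br5 to be clearly stretched beyond its normal length, and it expected N4-C3 to be fairly short but longer than the bond in the product.

B: Where do the numbers come from?

A: The energies and structures rest on OrbMol v2 (a neural network potential). The scale is gas-phase free energy (low modes treated after Grimme, 1 atm and 298 K), from the separated molecules, if nothing else is said.

B: How high is the climb?

A: For this step the calculation returns a barrier of 36.0 kcal/mol. The blind guess of 30.0 kcal/mol for the barrier lay 6.0 kcal/mol too low. The barrier is that of one initial conformer.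

B: What does the saddle point look like around C3?

A: The computed structure shows an angle N4-C3-Br5 of 166° at the saddle. Wiberg bond orders and charges are from GFN2-xTB. The saddle point carries N4-C3 with a bond order of 0.36 in the transition structure and C3-Br5 with a bond order of 0.42.

B: What are the distances for N4-C3?

A: The saddle point has an N4-C3 distance of 2.01 Å at the saddle point, and the product has N4-C3 of length 1.52 Å at the product end. The blind forecast of 2.08 Å for N4-C3 at the saddle point was 0.07 Å too long.

B: And for C3-Br5?

A: The reactant has C3-Br5 at 1.96 Å at the reactant end of the path, and the saddle point has C3-Br5 measuring 2.60 Å in the transition structure. The forecast of 2.52 Å for C3-Br5 lay 0.08 Å too short. The potential imitates ωB97M-V/def2-TZVPD.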